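How do the four paths by which `Br[c:4]1[cH:5][cH:9]o[cH:8]1` and `O=C/[CH:2]=[CH:1]/c1ccco1` can combine compare at their transition states?

The bonds change in a ring of six atoms: C4, C5, C8 and C9 of the diene `Br[c:4]1[cH:5][cH:9]o[cH:8]1`, and C1 and C2 of the dienophile `O=C/[CH:2]=[CH:1]/c1ccco1`. In the diene, C8 and C9 are the two carbons bonded to the ring oxygen, C4 carries the bromine and C5 carries a hydrogen. In the dienophile, C2 carries the formyl group and C1 carries the furan ring.

Two new bonds form in every path, and the fork lies in how the ends pair up. In the meta pairing, C9-C1 and C8-C2 form, as drawn in `Br[c:4]1[cH:5][cH:9]o[cH:8]1.O=C/[CH:2]=[CH:1]/c1ccco1>>O=C[C@H:2]1[C@H:8]2O[C@H:9]([CH:5]=[C:4]2Br)[C@@H:1]1c1ccco1`. In the para pairing, C9-C2 and C8-C1 form, as drawn in `Br[c:4]1[cH:5][cH:9]o[cH:8]1.O=C/[CH:2]=[CH:1]/c1ccco1>>O=C[C@H:2]1[C@H:9]2O[C@H:8]([C:4](Br)=[CH:5]2)[C@@H:1]1c1ccco1`. In all four products C1-C2 is a single bond and C5-C4 is drawn as a double bond.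

Each pairing then comes in two shapes with identical bonds. In the endo shape the formyl group points towards the two inner carbons of the diene, C4 and C5; in the exo shape it points away from them. This gives the exo meta, exo para, endo para and endo meta paths.

How far has each new bond come at each transition state? What barrier does each path have? Can the calculation separate the four?

The bond orders are of Wiberg's kind, in the IAO basis and the charges are IAO charges, at B3LYP-D3(BJ)/def2-SVP. Take the exo meta path: C9-C1 has covered 51% of the way to its product bond order at the transition state of the exo meta path, and C8-C2 has covered 47% of the way to its product bond order. The exo para path has the other pairing: C9-C2 has covered 42% of the way to its product bond order at the transition state of the exo para path, and C8-C1 has covered 54% of the way to its product bond order. The endo para path keeps that pairing: C9-C2 has covered 38% of the way to its product bond order at the transition state of the endo para path, and C8-C1 has covered 59% of the way to its product bond order. The endo meta path returns to the meta pairing: C9-C1 has covered 57% of the way to its product bond order at the transition state of the endo meta path, and C8-C2 has covered 40% of the way to its product bond order.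

The barriers come next, and all four share one starting point, the two molecules apart. What follows is electronic energy at ωB97M-V/def2-TZVP on geometries from B3LYP-D3(BJ)/def2-SVP in the gas phase, with each barrier counted from the separated molecules, wherever nothing else is named. In rising order of the barrier in electronic energy above the separated molecules at ωB97M-V/def2-TZVP//B3LYP-D3(BJ)/def2-SVP in the gas phase: the endo para path, 19.7 kcal/mol, and the exo meta path, 19.7 kcal/mol, and the exo para path, 19.9 kcal/mol, and the endo meta path, 20.7 kcal/mol, about the same. The series shows a range of 1.0 kcal/mol between the lowest and the highest value of the barrier in electronic energy above the separated molecules at ωB97M-V/def2-TZVP//B3LYP-D3(BJ)/def2-SVP in the gas phase in the series.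

Now the verdict, pair by pair. Set side by side, the barrier in electronic energy above the separated molecules at ωB97M-V/def2-TZVP//B3LYP-D3(BJ)/def2-SVP in the gas phase of the endo para path and that of the exo meta path lie 0.0 kcal/mol apart, which counts as about the same. The endo para path and the exo meta path lie too close to name a winner. For the third path beside the endo para path, the barrier in electronic energy above the separated molecules at ωB97M-V/def2-TZVP//B3LYP-D3(BJ)/def2-SVP in the gas phase of the endo para path and that of the exo para path lie 0.2 kcal/mol apart, which counts as about the same.

Where on the path do the four transition states lie? The transition state is central in all four paths. And how do the two new bonds stand on the endo para path? There, at the transition state of the endo para path, C9-C2 is less advanced than C8-C1.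

What charges do the two carbons of the dienophile carry? The optimised exo meta structure has C1 with a charge of -0.15 e at the transition state of the exo meta path and C2 with a charge of -0.20 e. The exo para structure has C1 with a charge of -0.14 e at the transition state of the exo para path and C2 with a charge of -0.21 e. The endo para structure has C1 with a charge of -0.12 e at the transition state of the endo para path and C2 with a charge of -0.23 e. The endo meta structure has C1 with a charge of -0.13 e at the transition state of the endo meta path and C2 with a charge of -0.22 e.

A second set of barriers remains for the exo meta and endo para paths. The calculation of the geometries themselves comes to an 18.3 kcal/mol barrier in electronic energy above the separated molecules at B3LYP-D3(BJ)/def2-SVP in the gas phase on the exo meta path. Beside it stands a 17.9 kcal/mol barrier in electronic energy above the separated molecules at B3LYP-D3(BJ)/def2-SVP in the gas phase on the endo para path.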